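Look first at what sits on the reacting atoms. `C/[N:3]=[N+:9](\C)[N-:2]C(=O)C(F)F` is a chain of three nitrogens. N3 at one end carries a methyl group. N9 in the middle carries a methyl group and the formal positive charge. N2 at the other end carries the formal negative charge and a difluoroacetyl group, with its carbonyl carbon bonded straight to the nitrogen. The partner, `FC(F)[C:7]#[CH:1]`, is a terminal alkyne: C1 holds a hydrogen and C7 holds the difluoromethyl group.

Each end of the nitrogen chain has to find a carbon of the alkyne, and a five-membered ring of N3, N9, N2, C1 and C7 closes. The alkyne can go on either way round, and that is the fork. Path 2 forms N3-C7 and N2-C1, giving `C[N:3]1[C:7](C(F)F)=[CH:1][N:2](C(=O)C(F)F)[N:9]1C`. Path 1 forms N3-C1 and N2-C7, giving `C[N:3]1[CH:1]=[C:7](C(F)F)[N:2](C(=O)C(F)F)[N:9]1C`, where the difluoroacetyl group on N2 stands next to the difluoromethyl group on C7. Anyone planning this ring wants to know where these two groups end up relative to each other.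

The forecaster reasoned that N2 would be the more nucleophilic end of the chain. It reasoned that the difluoromethyl group would leave C1 as the carbon readiest to accept a nucleophile. That pairing would put N2 onto C1 and N3 onto C7. The forecaster argued that on path 1 the acyl group would meet the difluoromethyl group as the ring closes, and that on path 2 the methyl group on N3 would meet it. The forecaster expected that path 2 would have the lower barrier.

What follows is electronic energy at ωB97M-V/def2-TZVP on geometries from B3LYP-D3(BJ)/def2-SVP in the gas phase wherever nothing else is named, with each barrier counted from the separated molecules. On the two barriers, the blind forecast that path 2 would have the lower barrier does not hold: the barrier in electronic energy above the separated molecules at ωB97M-V/def2-TZVP//B3LYP-D3(BJ)/def2-SVP in the gas phase on path 2, 8.6 kcal/mol, and that on path 1, 8.0 kcal/mol, are about the same. The barrier in electronic energy above the separated molecules at ωB97M-V/def2-TZVP//B3LYP-D3(BJ)/def2-SVP in the gas phase of path 1 and that of path 2 lie 0.6 kcal/mol apart, which counts as about the same. Path 1 and path 2 lie too close to name a winner.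

The shapes of the two transition states can still be set side by side, each with a ring of five reacting atoms. By bond order is meant the Wiberg bond order in the IAO basis, by charge the IAO charge, at B3LYP-D3(BJ)/def2-SVP. How do the two new bonds compare inside each ring? N2-C1 at the transition state of path 2, 2.09 Å, is shorter than N3-C7, 2.20 Å, and N3-C1 at the transition state of path 1, 2.08 Å, is shorter than N2-C7, 2.22 Å. The transition state is early in both paths.

Now the two alkyne carbons at these saddle points. Path 2 shows a charge of -0.13 e on C1 at the transition state of path 2 and a charge of -0.10 e on C7. For path 1 the terminal carbon and the substituted carbon show a charge of -0.17 e on C1 at the transition state of path 1 and a charge of -0.05 e on C7. At the nitrogen ends of the chain, the two paths are about the same in the charge on N3 and the charge on N2, all at the transition state.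

The two products hold the same atoms in the same ring and differ in where the two groups sit. Path 2 comes to a reaction energy on path 2 of -65.7 kcal/mol in electronic energy between the separate, relaxed molecules of the two sides at ωB97M-V/def2-TZVP//B3LYP-D3(BJ)/def2-SVP in the gas phase. Path 1 comes to a reaction energy on path 1 of -66.7 kcal/mol in electronic energy between the separate, relaxed molecules of the two sides at ωB97M-V/def2-TZVP//B3LYP-D3(BJ)/def2-SVP in the gas phase.

One last look goes to the barriers as read with the method that located the saddle points. The barrier in electronic energy above the separated molecules at B3LYP-D3(BJ)/def2-SVP in the gas phase on path 2, 1.8 kcal/mol, and that on path 1, 1.3 kcal/mol, are about the same.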